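Which bonds have to be made and broken, and between which labelled atoms, in `CC(=O)OC[C:6]#[N+:9][N-:8][C:2](c1ccccc1)=[O:4]>>CC(=O)OC[c:6]1[n:9][n:8][c:2](-c2ccccc2)[o:4]1`?

The step drawn here, read from left to right, is a ring closure of an N-acyl nitrile imine to a 1,3,4-oxadiazole.

One new bond is made, C6-O4, and none is broken outright.

What does the reactant offer at these two atoms? It is an open chain. C6 carries a triple bond to N9, and N9 bears a formal positive charge. Its neighbour N8 bears a formal negative charge and is bonded to C2. C2 is a carbonyl carbon, with O4 as its doubly bonded oxygen. The two ends of the new bond, C6 and O4, are the two ends of this chain of five atoms.

What becomes of the bonds already drawn between these atoms? C2-O4 drops to a single bond. N8-C2 rises to a double bond. C6-N9 goes from a triple bond to a double bond in the ring as drawn. Both formal charges are gone from the product.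

What sits at the reacting carbons? C6 bears a methylene group, and that methylene is bonded to the single-bonded oxygen of an acetate ester. C2 bears a phenyl ring.

What is the product? It is an isomer of the reactant, a neutral five-membered ring made of two carbons, two nitrogens and one oxygen, with the phenyl ring and the acetate-bearing methylene as its two substituents.

Barriers are heights above the reactant at its lowest located minimum; nothing was optimised in a solvent model: the gas-phase geometries are kept, and the energy in such a model is computed on them as they are; barriers are told in electronic energy, at B3LYP-D3(BJ)/def2-SVP.

This step's barrier is 6.6 kcal/mol in the gas phase and 7.3 kcal/mol in a conductor-like polarizable continuum model of toluene: the change of medium shifts the barrier by +0.7 kcal/mol.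

Taking the 134 counted steps of the class together, the shifts centre on a median of +0.8 kcal/mol, with eight of ten inside +0.3 kcal/mol to +1.0 kcal/mol; this step is one of the counted; it lies within that span.

With a further step of the class in view, add 0.8 kcal/mol to its barrier in the gas phase to estimate the one in the conductor-like model of toluene; the margin on that is 0.5 kcal/mol, the farthest that the span runs from its median; the margin is as wide as the shift scatters in the class and says nothing of a model's accuracy; the margin of this class is larger than half of its median shift (0.5 kcal/mol against 0.8 kcal/mol): in eight of ten counted steps the barrier shifts the same way, by +0.3 kcal/mol at one end and +1.0 kcal/mol at the other.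

Worked through for this step, 6.6 kcal/mol plus 0.8 kcal/mol equals 7.4 kcal/mol, beside 7.3 kcal/mol computed in the conductor-like model of toluene, a distance of 0.1 kcal/mol, inside the margin; had nothing been added, 0.7 kcal/mol would lie between the two.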